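What does the transition state of the step `C[C:3](C)=[CH:9]O.C[N:2](N)[CH3:8]>>C[C:3](C)([C@@H:9](O)[CH3:8])[N:2](C)N` look like, and what does the step cost? The forecaster saw only the structures, the bonds that change, the level, the medium and the question, and it saw no number of the calculation. Partner A is `C[N:2]([CH3:8])N`, which bears N2 and C8, and partner B is `C[C:3](C)=[CH:9]O`, which bears C3 and C9. As drawn, C8 is a methyl carbon on N2, while C3 and C9 are the two ends of the carbon-carbon double bond, with two methyl groups on C3 and the hydroxyl group on C9. C8-C9 and N2-C3 form, C8-N2 breaks, and C3-C9 drops to a single bond.

The forecaster pictured a concerted, four-centre addition of the nitrogen-methyl bond across the double bond. It reasoned that a saturated methyl carbon could use neither a lone pair nor a p orbital to bridge between N2 and C9, and that such a transfer should therefore be costly. It expected a barrier typical of concerted alkyl migrations across a double bond. The forecaster expected C8-C9 to remain long at the transition state. It reasoned that the lone pair on N2 would engage earlier. N2-C3 would then be the shorter of the two forming bonds. It judged that trading a carbon-nitrogen sigma bond and a pi bond for a stronger carbon-carbon bond and a new carbon-nitrogen bond would make the reaction modestly exothermic. It concluded that the transition state should be central.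

The optimised transition state has a single imaginary frequency of 511i cm-1, and the path runs in one stage. At the new carbon-carbon contact, the computed structure has C8-C9 at 2.49 Å at the transition state, and the path ends with C8-C9 at 1.52 Å at the product end of the path. The blind forecast of 2.15 Å for C8-C9 at the transition state came out 0.34 Å too short. The other forming bond appears with N2-C3 at 1.53 Å, and the path ends with N2-C3 at 1.48 Å at the product end of the path. The blind forecast of 2.05 Å for N2-C3 at the transition state came out 0.52 Å too long. The carbon-nitrogen bond of partner A appears with C8-N2 at 1.45 Å at the reactant end of the path and with C8-N2 at 1.96 Å at the transition state.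

How far has each bond come? By bond order is meant the Wiberg bond order in the IAO basis, by charge the IAO charge, at B3LYP-D3(BJ)/def2-SVP. The saddle point carries a C8-C9 bond order of 0.38 at the transition state, an N2-C3 bond order of 0.87 and a C8-N2 bond order of 0.50. Counted from reactants to product, N2-C3 has made 91% of its change in bond order, and C8-N2 has made 52% of its change in bond order. At the new carbon-carbon bond, C8-C9 has made 38% of its change in bond order, and the three forming and breaking bonds have made 60% of their change in bond order on average. The blind forecast that the transition state would be central does not hold: the transition state is late. As for the sequence, along the path C8-C9 lags behind N2-C3, and along the path N2-C3 changes before C8-N2.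

The energy side of the question remains. Unless something else is named, an energy here is an electronic energy at ωB97M-V/def2-TZVP on geometries from B3LYP-D3(BJ)/def2-SVP in the gas phase, and a barrier is counted from the separated molecules. Among the frontier orbitals, the gap from the HOMO of partner A to the LUMO of partner B at B3LYP-D3(BJ)/def2-SVP, 7.0 eV, and the gap from the HOMO of partner B to the LUMO of partner A at B3LYP-D3(BJ)/def2-SVP, 6.9 eV, are about the same, and partner A has given up 0.20 e of charge at the transition state. Each partner must be deformed to reach the transition state, and the electronic distortion energy of partner B at B3LYP-D3(BJ)/def2-SVP in the gas phase, 53.8 kcal/mol, is larger than that of partner A, 48.5 kcal/mol. In the balance of the step, the 48.5 kcal/mol of electronic energy to distort partner A, the 53.8 kcal/mol of electronic energy to distort partner B and the electronic interaction energy of -20.6 kcal/mol between them add up to the barrier of 81.7 kcal/mol in electronic energy above the separated molecules at B3LYP-D3(BJ)/def2-SVP in the gas phase. The climb for this step comes out as an 86.5 kcal/mol barrier in electronic energy above the separated molecules at ωB97M-V/def2-TZVP//B3LYP-D3(BJ)/def2-SVP in the gas phase. The blind forecast of 58.0 kcal/mol for the barrier in electronic energy above the separated molecules at ωB97M-V/def2-TZVP//B3LYP-D3(BJ)/def2-SVP in the gas phase came out 28.5 kcal/mol too low.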